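Student: In `NNC(=O)CC=O`, how does the chain come apart into `C=C=O` and `NNC=O`, and how high is the climb?

Tutor: Start with the drawing, `N[NH:5][C:6](=[O:3])[CH2:2][CH:9]=O>>[O:3]=[C:6]=[CH2:2].N[NH:5][CH:9]=O`. N5 carries one hydrogen and a terminal amino group, and it is bonded to the amide carbon C6. C6 bears the oxygen O3 and is joined to the methylene carbon C2. C2 is in turn joined to C9, the carbon of the aldehyde group. N5, C6, C2 and C9 can therefore close a ring of four atoms. Within that ring N5-C9 forms. C2-C9 breaks, and N5-C6 breaks as well. C2-C6 rises to a double bond, which leaves C6 doubly bonded on both sides in one fragment. N5 keeps its hydrogen and its amino group and ends up on C9 in the other fragment.

What would one say from the structures alone? The forecaster reasoned that the lone pair on N5 would reach for C9 as the most electrophilic site in the molecule. It reasoned that the new bond would therefore be built ahead of the loss of C2-C9. The forecaster thought that the breaking events would trail behind the saddle as a distinct second phase, so that the path would run in two stages. The forecaster argued that the amide bond to be broken should be strong and the cumulated product a poor sink, so that the saddle would be reached near the middle of the path. It expected a large barrier because of the ring of four atoms and the amide cleavage.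

Now follow the path. Two conventions are needed. On the energies, barriers are counted from the minimum at the reactant end of the path; unless something else is named they are given in electronic energy, in the gas phase, at B3LYP-D3(BJ)/def2-SVP. On the bonds, by bond order is meant the Wiberg bond order in the IAO basis, by charge the IAO charge.

Look at the three bonds of the ring at the start of the stretch: at 1% of the stretch of the path in which the bonds change the electronic energy at B3LYP-D3(BJ)/def2-SVP in the gas phase is 18.0 kcal/mol above the minimum at the reactant end of the path, with N5-C9 at 2.39 Å (bond order 0.06), C2-C9 at 1.54 Å (0.96), N5-C6 at 1.37 Å (1.16).

Where does the top of the path lie? In the calculation the transition state lies at 44% of the stretch of the path in which the bonds change. On that placement, the blind forecast that the transition state would be central holds: judged by how far the bond changes have come, the transition state is central.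

How high is it there? The calculation gives a 55.8 kcal/mol barrier in electronic energy above the minimum at the reactant end of the path at B3LYP-D3(BJ)/def2-SVP in the gas phase. On the same geometry it gives a 57.0 kcal/mol barrier in electronic energy above the minimum at the reactant end of the path at ωB97M-V/def2-TZVP//B3LYP-D3(BJ)/def2-SVP in the gas phase. On the height, the blind forecast of 50.0 kcal/mol for the barrier in electronic energy above the minimum at the reactant end of the path at B3LYP-D3(BJ)/def2-SVP in the gas phase came out 5.8 kcal/mol too low.

Next, look past the top, at what still holds the two fragments to each other: at 76% of the stretch of the path in which the bonds change the electronic energy at B3LYP-D3(BJ)/def2-SVP in the gas phase is 41.9 kcal/mol above the minimum at the reactant end of the path, with N5-C9 at 1.44 Å (bond order 0.97), C2-C9 at 2.66 Å (0.05), N5-C6 at 1.89 Å (0.39).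

Do the bonds change one after another? The calculation locates each change: N5-C9 is half changed at 44% of the stretch of the path in which the bonds change, and C2-C9 is half changed at 41% of that stretch. For the amide bond, N5-C6 is half changed at 60% of that stretch. On the sequence, the blind forecast that N5-C9 would change before C2-C9 along the path stays open: the calculation does not settle it. On the shape of the path, the forecast that the path would run in two stages does not hold: the path runs in one stage.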